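`O[CH3:6].O=[C:2]=[N:4][C-:8]=[NH2+:1]`

The forecaster's first thought on seeing the structures was that C8 should behave like a carbene carbon tamed by the amino nitrogen N1 next to it. The forecaster reasoned that a carbon of this sort would be sluggish toward an ordinary C-H bond. The forecaster thought that the hydroxyl group on C6 would help the departure of H6 only weakly. It reasoned that the ring through which the atoms have to pass would add to the cost, so the barrier should be noticeable yet still passable. On geometry, the forecaster pictured H6 roughly midway between C6 and C8 at the saddle point. The forecaster argued that C2 would only need to be in position to catch C6, so the C6-C2 contact should still be long there. The forecaster judged that a hydrogen in mid-transfer and a partly developed carbon-carbon bond should put the transition state in the central region of the path.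

Now the structures themselves, for my own bookkeeping. The labelled reaction is `O[CH3:6].O=[C:2]=[N:4][C-:8]=[NH2+:1]>>O=[C:2](/[N:4]=[CH:8]/[NH2:1])[CH2:6]O`. To fix names, partner A is `[NH2+:1]=[C-:8][N:4]=[C:2]=O`, which bears N1, C2, N4 and C8, and partner B is `[CH3:6]O`, which bears C6 and H6. As drawn, C8-H6 forms, C6-C2 forms and C6-H6 breaks. The product is `[NH2:1]/[CH:8]=[N:4]/[C:2](=O)[CH2:6]O`: C2 ends up as a carbonyl carbon carrying the hydroxymethyl group, and C8 carries the former H6 and the amino group. At the saddle point five of the six named atoms make a ring, namely C6, H6, C8, N4 and C2. N1 hangs outside that ring, attached to C8.

Next, what the optimised saddle point looks like, starting with the hydrogen. The bond being given up starts from a C6-H6 distance of 1.11 Å at the reactant end of the path and reaches a C6-H6 distance of 1.36 Å at the transition state. On the receiving side the calculation finds a C8-H6 distance of 1.46 Å, on its way to a C8-H6 distance of 1.11 Å at the product end of the path. Concerning this length, the blind forecast of 1.35 Å for C8-H6 at the transition state was 0.11 Å too short, which counts as a hit. The carbon-carbon contact comes next: the saddle point has a C6-C2 distance of 2.23 Å, against a C6-C2 distance of 1.53 Å at the product end of the path. The blind forecast of 2.30 Å for C6-C2 at the transition state was 0.07 Å too long, which counts as a hit.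

How far have the bonds come in electronic terms? A note on definitions: by bond order is meant the Wiberg bond order in the IAO basis, by charge the IAO charge, at B3LYP-D3(BJ)/def2-SVP. The hydrogen is shared between a bond order of 0.48 for C6-H6 at the transition state and a bond order of 0.41 for C8-H6, and C6-H6 and C8-H6 are about equally far along at the transition state. For the two forming bonds, the bond order of C8-H6 at the transition state, 0.41, is larger than that of C6-C2, 0.29. In terms of progress, C8-H6 has covered 45% of the way to its product bond order at the transition state, C6-C2 has covered 31% of the way to its product bond order and C6-H6 has covered 49% of the way to its product bond order. The skeleton of partner A is shifting too, with a bond order of 1.46 for N1-C8, a bond order of 1.38 for C8-N4 and a bond order of 1.49 for C2-N4. Worth writing down as well: the path runs in one stage, and on average the three forming and breaking bonds stand at 42% of their change in bond order at the transition state. As to where the saddle point sits, the blind forecast that the transition state would be central holds: the transition state is central.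

Then the energies. Convention for these notes: unless something else is named, an energy here is an electronic energy at ωB97M-V/def2-TZVP on geometries from B3LYP-D3(BJ)/def2-SVP in the gas phase, and a barrier is counted from the separated molecules. What does it cost to bend each partner into shape? The electronic distortion energy of partner A at B3LYP-D3(BJ)/def2-SVP in the gas phase, 24.4 kcal/mol, and that of partner B, 25.1 kcal/mol, are about the same. Putting the decomposition on one line, the 24.4 kcal/mol of electronic energy to distort partner A, the 25.1 kcal/mol of electronic energy to distort partner B and the electronic interaction energy of -24.5 kcal/mol between them add up to the barrier of 25.0 kcal/mol in electronic energy above the separated molecules at B3LYP-D3(BJ)/def2-SVP in the gas phase. Charge flow between the fragments is worth a glance here: the saddle point carries a net charge of 0.02 e on partner A at the transition state and a net charge of -0.02 e on partner B at the transition state. That decomposition is at the geometry level only, and a second functional returns a barrier in electronic energy above the separated molecules at M06-2X/def2-TZVP//B3LYP-D3(BJ)/def2-SVP in the gas phase that comes to 31.4 kcal/mol. The value I will keep as reference is a barrier in electronic energy above the separated molecules at ωB97M-V/def2-TZVP//B3LYP-D3(BJ)/def2-SVP in the gas phase that comes to 31.0 kcal/mol. On the height of the climb, the blind forecast of 28.0 kcal/mol for the barrier in electronic energy above the separated molecules at ωB97M-V/def2-TZVP//B3LYP-D3(BJ)/def2-SVP in the gas phase was 3.0 kcal/mol too low.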